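The cyclopentyl member is drawn as `O=[C:9]1[CH2:1][CH:5]=[CH:8][C@H:6](C2CCCC2)[O:7]1>>O=[C:9]=[O:7].C1CCC(/[CH:6]=[CH:8]\[CH:5]=[CH2:1])C1`, and the benzyl member is drawn as `O=[C:9]1[CH2:1][CH:5]=[CH:8][C@H:6](Cc2ccccc2)[O:7]1>>O=[C:9]=[O:7].c1ccc(C/[CH:6]=[CH:8]\[CH:5]=[CH2:1])cc1`. The two reactions shown share their class: either one, taken from left to right as drawn, is a retro-hetero-Diels-Alder loss of carbon dioxide from a 3,6-dihydro-2-pyranone to a diene.

Both members share one skeleton of reacting atoms. On the left-hand side of each stands a single six-membered ring with one substituent. Its atoms, in ring order, are the carbonyl carbon C9, the methylene carbon C1, the alkene carbons C5 and C8, then C6 and the ring oxygen O7, which is bound to C9. On the right-hand side of each stand two molecules, carbon dioxide and an open-chain diene. Carbon dioxide holds C9 and O7; the diene has C1, C5, C8 and C6 as its chain. The bonds C1-C9 and C6-O7 are gone. C1-C5, C8-C6 and O7-C9 are double bonds on the right-hand side and single bonds on the left-hand side, while C5-C8 is double on the left-hand side and single on the right-hand side. The one group that is changed stands on C6: a cyclopentyl ring in the cyclopentyl member, a benzyl group in the benzyl member. On the left-hand side C6 is the ring carbon that carries O7, so the group sits directly on an atom whose bond breaks. On the right-hand side the group sits on C6 as a terminal carbon of the diene, an atom of the C8-C6 double bond.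

Lower means further towards the negative; at 1.0 kcal/mol or less apart, two reaction energies are too close to call; structures are not part of the comparison: reactants and products are those optimised at B3LYP-D3(BJ)/def2-SVP for both levels; the four reaction energies are electronic energies, computed for the gas phase; both reaction energies are defined alike: the difference between the separate, relaxed molecules of the two sides, with the left-hand side subtracted. For the reaction energy at B3LYP-D3(BJ)/def2-SVP the calculation returns 4.9 kcal/mol for the cyclopentyl member and 7.0 kcal/mol for the benzyl member; the difference comes to 2.1 kcal/mol, and the lower value belongs to the cyclopentyl member. The cyclopentyl member's reaction energy at B3LYP-D3(BJ)/def2-TZVP amounts to -2.4 kcal/mol, the benzyl member's to 0.0 kcal/mol: the cyclopentyl member is lower in reaction energy by 2.4 kcal/mol. Subtracting the cyclopentyl member's reaction energy from the benzyl member's gives the energy of a formal exchange: the benzyl member's reaction forwards, the cyclopentyl member's backwards. The cyclopentyl member's reaction energy shifts by -7.3 kcal/mol between B3LYP-D3(BJ)/def2-SVP and B3LYP-D3(BJ)/def2-TZVP; the benzyl member's shifts by -7.0 kcal/mol; the difference between the two changes by 0.3 kcal/mol, from +2.1 kcal/mol to +2.4 kcal/mol. For this class the count runs over 388 pairs, which draw on 307 reactions: signs aside, the median is 6.6 kcal/mol for a reaction energy's shift and 0.3 kcal/mol for a difference's change, and 0.8 kcal/mol bounds the change in eight pairs out of ten; of 286 pairs with a lower member at B3LYP-D3(BJ)/def2-SVP, that member is still the lower at B3LYP-D3(BJ)/def2-TZVP in 260, the other one in none, and the call is too close in 26; this pair is one of the pairs counted for the class. For a pair of the class that was not counted, the difference at B3LYP-D3(BJ)/def2-TZVP can be put equal to the one at B3LYP-D3(BJ)/def2-SVP, a rule that is off by 0.8 kcal/mol or less eight times out of ten; of the 286 ranked pairs the ranking survives in 260; single reaction energies are shifted at least twice as much, 6.6 kcal/mol against 0.3 kcal/mol in the median; the counts compare one setting with the other and give no verdict on either level. Carried over unchanged, this pair's difference would be off by 0.3 kcal/mol, within the 0.8 kcal/mol allowed; at B3LYP-D3(BJ)/def2-SVP as at B3LYP-D3(BJ)/def2-TZVP, the lower reaction energy belongs to the cyclopentyl member.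

How often such an estimate holds was counted on some computed cases of the class; for further cases it may hold less often.

The reaction energies are better taken from ωB97M-V/def2-TZVP, which on the same geometries gives +4.9 kcal/mol for the cyclopentyl member and +7.2 kcal/mol for the benzyl member. In electronic energy the step for the cyclopentyl member is therefore uphill, not downhill.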